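`C[S@@:1]([CH2:4][C:3](Cl)=[CH2:7])=[N:8]C(=O)c1cc(F)cc(F)c1`

Look at the sulfur atom, S1, and at what sits around it. S1 carries a methyl group, a double bond to N8, and a methylene carbon, C4. C4 leads on to C3, which bears a chlorine atom and a double bond to the terminal methylene carbon C7. N8 carries a benzoyl group with two fluorine atoms on its ring. Now read the whole step, left to right: `C[S@@:1]([CH2:4][C:3](Cl)=[CH2:7])=[N:8]C(=O)c1cc(F)cc(F)c1>>C[S:1][N:8](C(=O)c1cc(F)cc(F)c1)[CH2:7][C:3](Cl)=[CH2:4]`.

The step drawn here, read from left to right, is a [2,3] rearrangement of an allyl sulfilimine to an N-allyl sulfenamide.

What has to change? C7-N8 forms and C4-S1 breaks, while C3-C4 rises to a double bond and C7-C3 and S1-N8 each drop to a single bond. How high is the barrier to all this? And when somebody quotes you "the barrier", which number do you get: from which starting point, at which level, in which medium?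

Let us fix one convention for the discussion: unless the sentence names something else, read every energy as electronic energy at ωB97M-V/def2-TZVP on geometries from B3LYP-D3(BJ)/def2-SVP in the gas phase and every barrier as measured from the reactant at its lowest located minimum. So how high is it? The calculation finds a 26.7 kcal/mol barrier at ωB97M-V/def2-TZVP//B3LYP-D3(BJ)/def2-SVP in the gas phase, in electronic energy, above the reactant at its lowest located minimum.

Where does the count begin? You have two starting points here: the reactant at its lowest located minimum, and the minimum at the reactant end of the path. From that second one, the same saddle point has a 21.8 kcal/mol barrier at ωB97M-V/def2-TZVP//B3LYP-D3(BJ)/def2-SVP in the gas phase, in electronic energy, above the minimum at the reactant end of the path.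

Now keep the geometries and change the level. What does each one give? For the four levels, the barrier in electronic energy above the reactant at its lowest located minimum in the gas phase, always with the saddle point and the minima on both sides as optimised at B3LYP-D3(BJ)/def2-SVP, comes to 15.6 kcal/mol at B3LYP-D3(BJ)/def2-SVP, 19.3 kcal/mol at B3LYP-D3(BJ)/def2-TZVP, 25.4 kcal/mol at M06-2X/def2-TZVP and 26.7 kcal/mol at ωB97M-V/def2-TZVP. And measured against the level of the geometries themselves? Going from B3LYP-D3(BJ)/def2-SVP to B3LYP-D3(BJ)/def2-TZVP//B3LYP-D3(BJ)/def2-SVP, in electronic energy in the gas phase, raises the barrier, counted from the reactant at its lowest located minimum, by 3.7 kcal/mol. Take the other functional in the same way: going from B3LYP-D3(BJ)/def2-SVP to M06-2X/def2-TZVP//B3LYP-D3(BJ)/def2-SVP, in electronic energy in the gas phase, raises the barrier, counted from the reactant at its lowest located minimum, by 9.8 kcal/mol.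

What about the medium? You have two solvents, each with two continuum models. For the one solvent, going from the gas phase to a conductor-like polarizable continuum model of acetonitrile at B3LYP-D3(BJ)/def2-SVP, in electronic energy, raises the barrier, counted from the reactant at its lowest located minimum, by 2.3 kcal/mol. With its second model, going from the gas phase to the SMD (solvation model based on density) continuum model of acetonitrile at B3LYP-D3(BJ)/def2-SVP, in electronic energy, raises the barrier, counted from the reactant at its lowest located minimum, by 1.6 kcal/mol. Turn to the other solvent: going from the gas phase to a conductor-like polarizable continuum model of toluene at B3LYP-D3(BJ)/def2-SVP, in electronic energy, raises the barrier, counted from the reactant at its lowest located minimum, by 1.3 kcal/mol. Its second model completes the set: going from the gas phase to the SMD (solvation model based on density) continuum model of toluene at B3LYP-D3(BJ)/def2-SVP, in electronic energy, moves the barrier, counted from the reactant at its lowest located minimum, by 0.6 kcal/mol: the two values count as about the same.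

And where does the step lead?

The path shows a reaction energy of -25.0 kcal/mol at B3LYP-D3(BJ)/def2-SVP in the gas phase, in electronic energy, between the minima at the two ends of the path.

The step ends with a reaction energy of -19.1 kcal/mol at ωB97M-V/def2-TZVP//B3LYP-D3(BJ)/def2-SVP in the gas phase, in electronic energy, between the minima at the two ends of the path.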